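The forecaster could see the drawn structures, the bonds that change, the level and the medium. It could see no number of the calculation. The step as drawn is `C[S:2]C.C[CH2:9][N+:3](C)(C)C>>C[S+:2](C)[CH2:9]C.C[N:3](C)C`. The step drawn here, read from left to right, is a bimolecular transfer of an alkyl group from an onium salt to a sulfide. Partner A is `C[S:2]C`, which bears S2, and partner B is `C[CH2:9][N+:3](C)(C)C`, which bears N3 and C9. S2 carries two methyl groups and no formal charge. N3 carries three methyl groups, the ethyl group attached through C9 and a formal positive charge. The bond S2-C9 forms and C9-N3 breaks. In `C[CH2:9][S+:2](C)C` the formal positive charge stands on S2, and `CN(C)C` is neutral.

The forecaster reasoned that the ammonium group would be a reluctant leaving group. The forecaster argued that nitrogen would hold its electrons well. It expected that considerable stretching of C9-N3 would be needed before the charge could relocate. The forecaster judged that the soft sulfur of partner A should help at C9. The forecaster concluded that the sulfonium ion on the right should be less stable than the ammonium ion on the left, so the step should be uphill. An uphill step, the forecaster inferred, should have a transition state that resembles the products. The forecaster pictured C9-N3 as substantially broken there. It pictured S2-C9 as already on the way to its final length. The transition state was thus expected to be late. The forecaster reasoned from these points to one figure for the barrier and one for each of the two lengths.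

What the calculation finds begins with the shape of the path: the path runs in one stage. Its saddle point has a single imaginary frequency of 457i cm-1. Of the stretching of the two forming and breaking bonds in the imaginary mode, S2-C9 makes up 49%.

On the sulfur side the path arrives at S2-C9 at 1.83 Å at the product end of the path. The saddle point itself has S2-C9 at 2.34 Å at the transition state. The forecast of 2.40 Å for S2-C9 is 0.06 Å longer than the calculated value and counts as a hit. On the nitrogen side the path sets out from C9-N3 at 1.52 Å at the reactant end of the path. The saddle point has C9-N3 at 2.24 Å at the transition state. The forecast of 2.20 Å for C9-N3 is 0.04 Å shorter than the calculated value and counts as a hit.

The next question is the energy of these geometries. For this question, what follows is electronic energy at ωB97M-V/def2-TZVP on geometries from B3LYP-D3(BJ)/ma-def2-SVP (with p functions on hydrogen) in a conductor-like polarizable continuum model of acetonitrile wherever nothing else is named, with each barrier counted from the separated molecules; the geometries were optimised in that medium too. Between the two sides of the step the calculation has a reaction energy of 17.6 kcal/mol in electronic energy between the separate, relaxed molecules of the two sides at ωB97M-V/def2-TZVP//B3LYP-D3(BJ)/ma-def2-SVP (with p functions on hydrogen) in a conductor-like polarizable continuum model of acetonitrile. The cost of reaching the saddle point can be split between the partners: the electronic distortion energy of partner A at B3LYP-D3(BJ)/ma-def2-SVP (with p functions on hydrogen) in a conductor-like polarizable continuum model of acetonitrile, 0.2 kcal/mol, is smaller than that of partner B, 45.6 kcal/mol. Once distorted, the partners meet with an electronic interaction energy of -15.3 kcal/mol between the two distorted partners at the transition state at B3LYP-D3(BJ)/ma-def2-SVP (with p functions on hydrogen) in a conductor-like polarizable continuum model of acetonitrile. The 0.2 kcal/mol of electronic energy to distort partner A, the 45.6 kcal/mol of electronic energy to distort partner B and the electronic interaction energy of -15.3 kcal/mol between them add up to the barrier of 30.5 kcal/mol in electronic energy above the separated molecules at B3LYP-D3(BJ)/ma-def2-SVP (with p functions on hydrogen) in a conductor-like polarizable continuum model of acetonitrile. The barrier on the energy convention named above comes out as a 35.8 kcal/mol barrier in electronic energy above the separated molecules at ωB97M-V/def2-TZVP//B3LYP-D3(BJ)/ma-def2-SVP (with p functions on hydrogen) in a conductor-like polarizable continuum model of acetonitrile. The blind forecast of 33.0 kcal/mol for the barrier in electronic energy above the separated molecules at ωB97M-V/def2-TZVP//B3LYP-D3(BJ)/ma-def2-SVP (with p functions on hydrogen) in a conductor-like polarizable continuum model of acetonitrile lies 2.8 kcal/mol under the calculated value.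

Which way do the electrons go? The frontier orbitals of the separate partners offer two pairings: the gap from the HOMO of partner A to the LUMO of partner B at B3LYP-D3(BJ)/ma-def2-SVP (with p functions on hydrogen), 6.3 eV, is smaller than the gap from the HOMO of partner B to the LUMO of partner A at B3LYP-D3(BJ)/ma-def2-SVP (with p functions on hydrogen), 10.5 eV. For the electron count at the saddle point, by bond order is meant the Wiberg bond order in the IAO basis, by charge the IAO charge, at B3LYP-D3(BJ)/ma-def2-SVP (with p functions on hydrogen). Between the partners, partner A has given up 0.41 e of charge at the transition state, and partner B has taken up 0.41 e of charge at the transition state. The two changing bonds carry a bond order of 0.48 for S2-C9 at the transition state and a bond order of 0.31 for C9-N3. S2-C9 has covered 51% of the way to its product bond order, and C9-N3 has covered 66% of the way to its product bond order. The two forming and breaking bonds have made 58% of their change in bond order on average. As for the look of the saddle point, the blind forecast that the transition state would be late does not hold: the saddle point is central.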